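Bonds to make and break, atom labels as in `C[C:5](C)=[S+:3][O-:1].COC[C:6](C(=O)OC)=[CH2:9]>>COC[C@@:6]1(C(=O)OC)[O:1][S:3][C:5](C)(C)[CH2:9]1`. The step drawn here, read from left to right, is a 1,3-dipolar cycloaddition of a sulfine (a thiocarbonyl oxide) to an alkene. In the sulfine, C5 carries two methyl groups and a double bond to S3, which has a formal plus charge and is bonded to O1, with its formal minus charge. In the alkene, the double bond joins C6 to its methylene end, C9, and C6 also bears a methoxymethyl group and a methoxycarbonyl group. C5-C9 forms between the dimethyl carbon of the sulfine and the methylene end. O1-C6 forms between the sulfine oxygen and the substituted alkene carbon. C5-S3 drops to a single bond, and C9-C6 drops to a single bond. Both formal charges are gone in the product, a five-membered ring running O1, S3, C5, C9, C6. C6 is a stereocentre in the product as drawn. At the saddle point the reacting atoms form a ring of five atoms, and the shape is exo, with the methoxycarbonyl group as reference. Barriers are told in electronic energy, at B3LYP-D3(BJ)/def2-SVP; as its zero a barrier has the separated molecules; the geometries are those optimised in the gas phase, and a solvent model enters by single-point energies on them. This step's barrier stands at 7.2 kcal/mol in the gas phase and at 8.4 kcal/mol in a conductor-like polarizable continuum model of toluene; that makes a shift of +1.2 kcal/mol. Looking at all 492 counted steps of this class, the barrier shifts by a median of +1.3 kcal/mol, in eight of ten steps by +0.7 kcal/mol to +1.9 kcal/mol; this step, itself counted, lies within that span. When a further step of the class is taken up, add 1.3 kcal/mol to the value in the gas phase, and the result estimates that step's barrier in the conductor-like model of toluene, the margin being 0.6 kcal/mol (so far does the span reach from its median); the margin is as wide as the shift scatters in the class and says nothing of a model's accuracy. This step's barrier by the rule is 7.2 kcal/mol plus 1.3 kcal/mol, which is 8.5 kcal/mol; in the conductor-like model of toluene the calculation finds 8.4 kcal/mol, a distance of 0.1 kcal/mol, inside the margin; had nothing been added, 1.2 kcal/mol would lie between the two. The def2-SVP basis is too small for the bonds of oxidised sulfur. On the same geometries the more reliable ωB97M-V/def2-TZVP gives this step a gas-phase barrier of 18.5 kcal/mol.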